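At the reactant end of the path, before any bond has started to change, there is one molecule, a six-membered ring: `CC(=O)N(C)[C:5]1=[CH:4][CH2:7][C:2](=O)[O:1][CH2:8]1`. Walk round it from the ring oxygen O1. O1 is bonded to the carbonyl carbon C2, which carries another oxygen outside the ring, so O1 and C2 make up the ester link of a ring ester. C2 is joined to the methylene carbon C7 and C7 to C4, a carbon with one hydrogen. C4 is joined by a double bond to C5, C5 to the methylene carbon C8, and C8 closes the ring at O1.

The step as drawn is `CC(=O)N(C)[C:5]1=[CH:4][CH2:7][C:2](=O)[O:1][CH2:8]1>>CC(=O)N(C)[C:5]([CH:4]=[CH2:7])=[CH2:8].O=[C:2]=[O:1]`. The step drawn here, read from left to right, is a retro-hetero-Diels-Alder loss of carbon dioxide from a 3,6-dihydro-2-pyranone to a diene.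

Two bonds of the ring break: C7-C2 and C8-O1. No new bond joins two atoms that were apart in the reactant, so the ring simply opens at two places and falls into two molecules. C2 leaves with both of its oxygens as carbon dioxide, `O=[C:2]=[O:1]`. The four carbons C7, C4, C5 and C8 stay joined as a chain, the diene `CC(=O)N(C)[C:5]([CH:4]=[CH2:7])=[CH2:8]`.

Everything else in the step is a reshuffling of bonds between atoms that stay joined. C7-C4 rises to a double bond and C5-C8 rises to a double bond, while C4-C5 drops to a single bond. O1-C2 rises to a double bond, so the departing fragment ends with two carbon-oxygen double bonds.

Now the groups at the reacting atoms. C5 bears the one real substituent of this molecule: an amide nitrogen that carries a methyl group and an acetyl group. That amide group stays on C5 from one end of the path to the other, and none of its own bonds changes as drawn. In the diene it sits on an inner carbon of the chain. Seen from C5, the bond C8-O1 starts one atom away, and the bond C7-C2 starts two atoms away, by way of C4. C7 and C8 carry two hydrogens each and nothing else beyond their ring bonds, and they become the two methylene ends of the diene. C4 keeps its one hydrogen throughout.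

Counted from the minimum at the reactant end of the path, the energies are electronic, at B3LYP-D3(BJ)/def2-SVP in the gas phase; how far a bond has come is measured by the share made of its change in Wiberg bond order from end to end of the path. The barrier comes to 40.8 kcal/mol, the reaction energy to -0.4 kcal/mol. The saddle point has C7-C2 at 1.79 Å (bond order 0.59) and C8-O1 at 2.15 Å (bond order 0.30). There the two breaking bonds have come 53% of their way on the mean; in its class, 409 steps computed alike, the median is 53% and eight of ten lie between 50% and 56%: this step lies inside that span. Halved at the median of their reaction energies, -0.4 kcal/mol, these steps show a median of 53% at the saddle points of the half with the lower reaction energies and of 54% in the other half: within a point of each other: in this class the two halves do not part; this step is of the half with the lower reaction energies. Beside two other classes computed alike, from the most downhill on, each with its median reaction energy and the median of how far the bonds have come at its saddle points: 166 steps of the kind an intramolecular Diels-Alder reaction: -36.3 kcal/mol, 35%; 45 steps of the kind a 1,3-dipolar cycloaddition of an azimine to an alkene: -26.9 kcal/mol, 39%; this step's own class, 409 steps: -0.4 kcal/mol, 53%. In 0 of every 100 steps of this step's class the bond that stands in C7-C2's place is further along at the saddle point than the one in C8-O1's, in 100 the other way round; in 0 the two are level or no call can be made; in this step C8-O1 is the further along. A next step of this step's class has 3 points to allow for around the class's median: eight of ten or more of its steps keep within that.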